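Which bonds change in the step `N[C:9](=O)[CH:6](O)[C-:2]=[NH2+:7]>>N[C:9](=O)/[C:2]([NH2:7])=[CH:6]\O`, and how high is its barrier? In the reactant, C6 bears a hydroxyl group and one hydrogen, and it stands between two other carbons: the amide carbon C9, which carries an amino group and a doubly bonded oxygen, and C2, which carries a formal negative charge and a double bond to N7. N7 bears two hydrogens and a formal positive charge, and these two formal charges on neighbouring atoms leave the molecule neutral overall. A carbon-carbon bond forms, a carbon-carbon bond breaks, a carbon-carbon single bond becomes a double bond and a carbon-nitrogen double bond becomes a single bond: this step and the other members of its class, steps that start from one molecule, taken from a public data set and computed anew, share this pattern of bonds. In the steps of one class the same bonds change and the same ones share an atom; the members have at most 9 non-hydrogen atoms. The reactant is an open chain of three carbons, C9, C6 and C2, with N7 at its end, and reactant and product are isomers, each with seven non-hydrogen atoms. The amide carbon is bonded to C6 in the reactant and to C2 in the product: C9-C6 breaks and C9-C2 forms. C2-C6 rises to a double bond, and C2-N7 drops to a single bond. The product is an enol with no formal charges as drawn: C2 now bears the amide carbon and an amino group, and C6 bears the hydroxyl group and one hydrogen. At the saddle point three of the four labelled atoms, C2, C6 and C9, form a ring, and N7 lies outside it. B3LYP-D3(BJ)/def2-SVP for energies, geometries and harmonic frequencies alike, an ideal gas at 298.15 K and 1 atm; in this class one molecule passes through the saddle point, and barriers count from the minimum at the reactant end of the path. From electronic to Gibbs free energy a barrier adds three changes: zero-point energy, thermal enthalpy, and entropy times minus the temperature. This step has an electronic barrier of 22.7 kcal/mol; in free energy it stands at 21.9 kcal/mol: a correction of -0.8 kcal/mol. Four in five of 114 counted steps of the class show a correction from -2.2 kcal/mol to -0.5 kcal/mol, median -1.3 kcal/mol; this step's correction lies inside that range. With 1.3 kcal/mol taken off, the electronic barrier met the barrier in free energy within 0.9 kcal/mol in at least four of five counted steps; the same serves for a further step of the class. 22.7 kcal/mol less 1.3 kcal/mol leaves 21.4 kcal/mol; computed: 21.9 kcal/mol; the gap, 0.5 kcal/mol, lies inside the margin.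

How often such an estimate holds was counted on some computed cases of the class; for further cases it may hold less often.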